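Student: Which bonds have to be made and broken in `C[C:3](C)=[S+:2][O-:6].c1ccc([C:1]#[CH:4])nc1>>C[C:3]1(C)[S:2][O:6][CH:4]=[C:1]1c1ccccn1`, and what does the calculation say about the energy of that step?

Tutor: Two bonds form, C3-C1 and O6-C4, and C3-S2 drops to a single bond. The step drawn here, read from left to right, is a 1,3-dipolar cycloaddition of a sulfine (a thiocarbonyl oxide) to an alkyne. Take the left side molecule by molecule. The sulfine is `C[C:3](C)=[S+:2][O-:6]`: C3 carries two methyl groups and a double bond to S2, and S2 carries O6, with a formal positive charge on S2 and a formal negative charge on O6. Its partner is the alkyne `[CH:4]#[C:1]c1ccccn1`, in which C4 is the terminal carbon with its hydrogen, and C1 is the internal carbon, bonded to the pyridine ring at the ring carbon next to the nitrogen. The right side is a single molecule, `C[C:3]1(C)[S:2][O:6][CH:4]=[C:1]1c1ccccn1`, with a ring of five atoms in the order C3, S2, O6, C4, C1. The new bond C3-C1 joins the carbon with the two methyl groups to the carbon with the pyridine ring, and the new bond O6-C4 joins oxygen to the carbon with the hydrogen. C1-C4, a triple bond in the alkyne, is a double bond in the ring. S2 and O6 carry no formal charge in the product.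

The energies are electronic, in the gas phase; one set of geometries, optimised at B3LYP-D3(BJ)/def2-SVP, serves both levels; a reaction energy is the difference between the separate, relaxed molecules of the two sides. This step's reaction energy reads -63.2 kcal/mol at B3LYP-D3(BJ)/def2-SVP and -50.2 kcal/mol at ωB97M-V/def2-TZVP; the shift is +13.0 kcal/mol. Over 679 counted steps of this class, the median shift is +11.6 kcal/mol and eight of ten fall between +9.0 kcal/mol and +13.7 kcal/mol; this step is among those counted and lies inside that span. For a further step in this class, add 11.6 kcal/mol to its reaction energy at B3LYP-D3(BJ)/def2-SVP to estimate the one at ωB97M-V/def2-TZVP, with a margin of 2.6 kcal/mol, as far as that span reaches from the median; the margin is on the shift between the two levels alone, not on how accurate either level is. Worked on this step, -63.2 kcal/mol plus 11.6 kcal/mol makes -51.6 kcal/mol; the calculation at ωB97M-V/def2-TZVP has -50.2 kcal/mol; the difference, 1.4 kcal/mol, is inside the margin.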